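Take a look at this reaction with me: `c1n2c(c(c(cc2cc1)C#N)/[NH+:1]=[C:8](/c1ccc(cc1)F)C)C(=O)c1ccccc1.c1[cH:7][c:3](C)[nH:5]c1.P(Oc1ccccc1)(=O)([O-])Oc1ccccc1>>C[C:3]1=[NH+:5]C=C[C@@H:7]1[C@:8](c1ccc(cc1)F)([NH:1]c1c(C(=O)c2ccccc2)n2c(ccc2)cc1C#N)C.c1c(cccc1)OP([O-])(=O)Oc1ccccc1`. The forecaster thought at once of C7 of the pyrrole attacking C8 of the substrate, with the diphenyl phosphate as a counterion holding the partners side by side. In kind, the step is an addition of an indole or pyrrole to an iminium ion, with a phosphate beside both.

Read the drawing with me. One bond is new: C8-C7 forms. In the product C7 carries a hydrogen, C8-N1 and C7-C3 have dropped to single bonds, and C3-N5 is drawn as a double bond with the positive charge on N5. The diphenyl phosphate is drawn the same on both sides.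

So what would make this step hard? The forecaster reasoned that a methyl and an aryl group on C8 would make the forming quaternary centre costly. It thought the para-fluorophenyl group would stabilise the electrophile slightly. It also argued that a tightly bound phosphate would quench much of the iminium's electrophilicity. The forecaster judged that attack through C7 should be intrinsically less favourable than attack through the free alpha position.

And what would make it easy? The forecaster expected the cyano and benzoyl groups on the N-aryl ring to make the iminium more electrophilic. It reasoned that the pyrrole would be a strong nucleophile, further activated by its methyl group and by the phosphate at its N5 hydrogen. It thought partners held together beforehand should lose little entropy on reaching the transition state. From these two lists the forecaster inferred a figure for the barrier.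

What about the forming bond? The forecaster reasoned that giving up the intact pyrrole ring should leave the step level or uphill. It expected a late transition state, with C8-C7 clearly shorter than a loose contact and well stretched.

Now you can set all this beside the calculation. The origin of both energies and geometries is a neural network potential named OrbMol v2. Gas-phase free energy (298 K and 1 atm, low modes treated after Grimme) is meant, measured from the minimum on the reactant side, save where noted; at the start of the path the molecules form one complex.

How large is the barrier, then? The calculation arrives at a barrier of 23.2 kcal/mol. The blind forecast of 15.0 kcal/mol for the barrier was 8.2 kcal/mol too low. The path started from a single initial conformer.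

Turn next to the bonds. The Wiberg bond orders come from GFN2-xTB. The saddle point shows a bond order of 1.27 for C8-N1 in the transition state, a bond order of 1.23 for C7-C3 and a bond order of 1.41 for C3-N5.

Where does the new bond stand? The product has C8-C7 of length 1.61 Å at the end of the path. The saddle point has a bond order of 0.40 for C8-C7 at the saddle point, alongside a C8-C7 distance of 2.07 Å at the saddle. The forecast of 2.10 Å for C8-C7 proved 0.03 Å too long. The potential aims to copy ωB97M-V in def2-TZVPD. A shift fitted to DFT on steps of this kind raised the energy of the saddle point by four tenths of a kcal/mol.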